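Start with the bonds, and keep your eye on the labels in `C[N:3]([CH:6]=[O:9])[C:2](=O)[CH2:8]C>>[O+:9]#[C-:6].C[CH3:8].C[N:3]=[C:2]=O`. One bond forms: C8-H6. Three bonds break: C6-H6, C8-C2 and N3-C6. You can read all of that straight from the drawing. The starting molecule `C[CH2:8][C:2](=O)[N:3](C)[CH:6]=[O:9]` carries a formyl group on N3, made of C6, H6 and O9, and on the same nitrogen a propanoyl group whose carbonyl carbon is C2 and whose methylene carbon is C8. What happens to H6? It leaves C6 and ends up on C8, and that gives `CC`. What is left of the formyl group? Only C6 and O9, which depart as `[C-]#[O+]`. The remaining fragment keeps N3 and C2 and becomes `CN=C=O`.

Now look at the saddle point. Five of the six named atoms form a ring there, and a bond that changes lies outside that ring.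

Next, the bookkeeping for energies, which you need once: unless something else is named, an energy here is an electronic energy at B3LYP-D3(BJ)/def2-SVP in the gas phase, and a barrier is counted from the minimum at the reactant end of the path. The saddle point and the minima on both sides were optimised at B3LYP-D3(BJ)/def2-SVP; the other levels are single points on those structures.

So here are your questions. How high is the barrier for a step that breaks three bonds in one molecule? What does each level give for it? And by how much does the number differ from the geometry's own level?

The barriers come in one sentence: with the saddle point and the minima on both sides kept as optimised at B3LYP-D3(BJ)/def2-SVP, the barrier in electronic energy above the minimum at the reactant end of the path in the gas phase comes to 90.9 kcal/mol at B3LYP-D3(BJ)/def2-SVP, 90.5 kcal/mol at B3LYP/def2-SVP and 95.4 kcal/mol at M06-2X/def2-TZVP.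

The reaction energies deserve a paragraph of their own. At the geometry's own level you find a reaction energy in electronic energy between the minima at the two ends of the path at B3LYP-D3(BJ)/def2-SVP in the gas phase that comes to 28.2 kcal/mol. The same ends of the path also show a reaction energy in electronic energy between the minima at the two ends of the path at B3LYP/def2-SVP//B3LYP-D3(BJ)/def2-SVP in the gas phase that comes to 26.1 kcal/mol. The third level yields a reaction energy in electronic energy between the minima at the two ends of the path at M06-2X/def2-TZVP//B3LYP-D3(BJ)/def2-SVP in the gas phase that comes to 23.8 kcal/mol.

Now the shifts, in the same order of levels. For the barrier, going from B3LYP-D3(BJ)/def2-SVP to B3LYP/def2-SVP//B3LYP-D3(BJ)/def2-SVP, in electronic energy in the gas phase, moves the barrier, counted from the minimum at the reactant end of the path, by 0.4 kcal/mol, which counts as about the same. Then, going from B3LYP-D3(BJ)/def2-SVP to M06-2X/def2-TZVP//B3LYP-D3(BJ)/def2-SVP, in electronic energy in the gas phase, raises the barrier, counted from the minimum at the reactant end of the path, by 4.4 kcal/mol.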